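`CC(C)(C)[C@@H:9]1[CH:8]=[CH:1][CH2:2][S:3]1(=O)=O`

The tert-butyl group stands on C9, and C9 is bonded directly to S3, the sulfur that carries two oxygens. The other carbon on S3 is C2, a methylene end. Between C9 and C2 lie C8 and C1, drawn joined by a double bond. The ring of `CC(C)(C)[C@@H:9]1[CH:8]=[CH:1][CH2:2][S:3]1(=O)=O` has five atoms.

What has to happen to reach `[CH2:2]=[CH:1]/[CH:8]=[CH:9]\C(C)(C)C` and `O=[S:3]=O`? The bonds C9-S3 and C2-S3 break, and the sulfur leaves as a molecule of its own with both oxygens. C9-C8 rises to a double bond, C1-C2 rises to a double bond, and C8-C1 drops to a single bond. The tert-butyl group stays on C9, which ends up at one terminus of the diene.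

How high is the saddle point that connects these structures? A figure needs its terms stated first. Unless something else is named, an energy here is an electronic energy at ωB97M-V/def2-TZVP on geometries from B3LYP-D3(BJ)/def2-SVP in the gas phase, and a barrier is counted from the reactant at its lowest located minimum. The departure of the sulfur from the ring faces a barrier in electronic energy above the reactant at its lowest located minimum at ωB97M-V/def2-TZVP//B3LYP-D3(BJ)/def2-SVP in the gas phase that comes to 42.0 kcal/mol.

Is this the one number that belongs to the saddle point? Hold the geometries fixed, vary the functional and the basis set, and five values appear side by side. The barrier in electronic energy above the reactant at its lowest located minimum in the gas phase, always with the saddle point and the minima on both sides as optimised at B3LYP-D3(BJ)/def2-SVP, comes to 27.3 kcal/mol at B3LYP-D3(BJ)/def2-SVP, 31.6 kcal/mol at B3LYP-D3(BJ)/def2-TZVP, 36.7 kcal/mol at ωB97X-D/def2-SVP, 41.3 kcal/mol at ωB97X-D/def2-TZVP and 42.0 kcal/mol at ωB97M-V/def2-TZVP.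

How large is each shift, measured from the level that supplied the geometries? In the calculation, keeping the functional and changing the basis set, set against B3LYP-D3(BJ)/def2-SVP, B3LYP-D3(BJ)/def2-TZVP//B3LYP-D3(BJ)/def2-SVP raises the barrier, counted from the reactant at its lowest located minimum, by 4.3 kcal/mol, both in electronic energy in the gas phase. Changing the functional and keeping the basis set, set against B3LYP-D3(BJ)/def2-SVP, ωB97X-D/def2-SVP//B3LYP-D3(BJ)/def2-SVP raises the barrier, counted from the reactant at its lowest located minimum, by 9.4 kcal/mol, both in electronic energy in the gas phase. With both changed, set against B3LYP-D3(BJ)/def2-SVP, ωB97X-D/def2-TZVP//B3LYP-D3(BJ)/def2-SVP raises the barrier, counted from the reactant at its lowest located minimum, by 14.0 kcal/mol, both in electronic energy in the gas phase.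

What becomes of the barrier once a continuum surrounds the molecule? Three continuum treatments are available for this step. In the first, going from the gas phase to a conductor-like polarizable continuum model of toluene at B3LYP-D3(BJ)/def2-SVP, in electronic energy, moves the barrier, counted from the reactant at its lowest located minimum, by 0.7 kcal/mol, which counts as about the same. In the second, going from the gas phase to the SMD (solvation model based on density) continuum model of toluene at B3LYP-D3(BJ)/def2-SVP, in electronic energy, moves the barrier, counted from the reactant at its lowest located minimum, by 0.3 kcal/mol, which counts as about the same. In the third, going from the gas phase to a conductor-like polarizable continuum model of acetonitrile at B3LYP-D3(BJ)/def2-SVP, in electronic energy, raises the barrier, counted from the reactant at its lowest located minimum, by 1.2 kcal/mol.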